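Which bonds have to break when `CC(=O)N(C)[C:5]1=[CH:1][CH2:8][O:4][C:2](=O)[CH2:3]1>>CC(=O)N(C)[C:5]([CH:1]=[CH2:8])=[CH2:3].O=[C:2]=[O:4]` runs from left to right?

The two bonds that break are C3-C2 and C8-O4, and the remaining changes lie in bonds already present. As drawn, from left to right, this step is a retro-hetero-Diels-Alder loss of carbon dioxide from a 3,6-dihydro-2-pyranone to a diene.

The reactant `CC(=O)N(C)[C:5]1=[CH:1][CH2:8][O:4][C:2](=O)[CH2:3]1` is a six-membered ring of C5, C1, C8, O4, C2 and C3, with a double bond between C5 and C1. C2 is the carbonyl carbon of an ester group, bonded to O4 in the ring and to a second oxygen outside it. C3 is a methylene carbon between C2 and C5, and C8 is a methylene carbon between C1 and O4. C1 carries one hydrogen. C5 carries the nitrogen of an amide, and that nitrogen also bears a methyl group and an acetyl group.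

On the product side, C3-C5 rises to a double bond, C1-C8 rises to a double bond and C5-C1 drops to a single bond. The diene `[CH2:8]=[CH:1][C:5](=[CH2:3])N(C)C(C)=O` ends in the methylene carbons C3 and C8, with C5 and C1 as its inner carbons. O4-C2 rises to a double bond, and `O=[C:2]=[O:4]` consists of C2, O4 and the former carbonyl oxygen.

As its zero a barrier has the reactant at its lowest located minimum; all barriers rest on electronic energies from B3LYP-D3(BJ)/def2-SVP; nothing was optimised in a solvent model: the gas-phase geometries are kept, and the energy in such a model is computed on them as they are. For this step the calculation gives a barrier of 29.2 kcal/mol in a conductor-like polarizable continuum model of acetonitrile and of 30.1 kcal/mol in the SMD (solvation model based on density) continuum model of acetonitrile: a change of +0.9 kcal/mol. In the class as counted, 493 steps, the median of the shifts is +0.7 kcal/mol, and +0.3 kcal/mol to +1.1 kcal/mol is the span of eight in ten; this step belongs to those counted and lies within that span. If a further step of this class is in question, the barrier in the SMD model of acetonitrile is estimated as the one in the conductor-like model of acetonitrile plus 0.7 kcal/mol, in most cases within 0.4 kcal/mol, the farthest that the span runs from its median; no error of a continuum model is in that margin, only the spread of the shift; with 0.4 kcal/mol of margin on 0.7 kcal/mol, eight cases of ten share the sign of the shift, while its size runs from +0.3 kcal/mol to +1.1 kcal/mol. This step's barrier by the rule is 29.2 kcal/mol plus 0.7 kcal/mol, which is 29.9 kcal/mol; the barrier computed in the SMD model of acetonitrile is 30.1 kcal/mol; the two lie 0.2 kcal/mol apart, inside the margin; with nothing added the gap would be 0.9 kcal/mol.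

How often such an estimate holds was counted on some computed cases of the class; for further cases it may hold less often.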